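The question is how large the barrier of `C#[CH:6].[H]/N=[CH:1]/[NH2:2]>>N=[CH2:1].C#[C:6][NH2:2]` is in two kinds of calculation on one set of geometries, and what that allows for a next step of its class. C1-H6 and N2-C6 must form; C6-H6 and N2-C1 must break. A carbon-hydrogen bond forms, a carbon-nitrogen bond forms, a carbon-hydrogen bond breaks and a carbon-nitrogen bond breaks: this pattern the step shares with the other members of its class, steps that start from two molecules, all from a public data set, all recomputed alike. Membership goes by the changing bonds and by which of them share an atom, not by what else the molecules bear; the largest member has 9 non-hydrogen atoms. One reactant, `C#[CH:6]`, is ethyne: two carbons joined by a triple bond, each bearing one hydrogen. C6 is one of these carbons, and H6 is the hydrogen it bears. The other reactant, `[H]/N=[CH:1]/[NH2:2]`, is formamidine. Its central carbon, C1, bears one hydrogen, a double bond to an imine nitrogen with a hydrogen of its own, and a single bond to N2. N2 is the nitrogen of an amino group and carries two hydrogens. At the transition state the reacting atoms C1, H6, C6 and N2 form a ring of four atoms. The products are methanimine, `[CH2:1]=N`, in which C1 bears the former H6 in place of N2, and ethynamine, `C#[C:6][NH2:2]`, in which C6 bears the amino group in place of H6. Barriers from the separated molecules, in electronic energy, in the gas phase, on geometries optimised at B3LYP-D3(BJ)/def2-SVP. At M06-2X/def2-TZVP this step's barrier is 93.2 kcal/mol, at ωB97M-V/def2-TZVP 94.2 kcal/mol: a move by +1.0 kcal/mol. Its class, 60 steps computed alike, has a median of +1.0 kcal/mol for that change, with eight of ten from -0.5 kcal/mol to +1.5 kcal/mol: this step lies inside that span. Here the allowance outweighs the class's median move, +1.0 kcal/mol; the barrier at ωB97M-V/def2-TZVP of a next step computed alike is estimated by its barrier at M06-2X/def2-TZVP with the class's median added, give or take 1.5 kcal/mol: in the class itself that held for eight of ten or more of the steps. With nothing added this step's barriers at M06-2X/def2-TZVP and at ωB97M-V/def2-TZVP lie 1.0 kcal/mol apart; once the median is added the distance is 0.0 kcal/mol (the sum: 94.2 kcal/mol): within the allowance. This step belongs to the 60 steps counted.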